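The forecaster reasoned that no metal would assist the step drawn here: `c1(=O)n(c2c(scc2)c(O)c1C(NC[C:4]#[CH:7])=O)Cc1ccccc1.[N-:3]=[N+:8]=[N:9]C1CCCCC1>>C(=O)(c1c(=O)n(Cc2ccccc2)c2ccsc2c1O)NC[c:4]1[cH:7][n:9]([n:8][n:3]1)C1CCCCC1`. In kind, the step is a cycloaddition of an azide to a terminal alkyne that gives the 1,4-triazole. Two bonds form, C7-N9 and C4-N3. In the substrate, C4 carries the methylene group and C7 carries the hydrogen. In the azide, N9 carries the cyclohexyl ring, N3 is the terminal nitrogen, and N8 stands between them. The product holds a new five-membered ring.

The forecaster had the structures, the changing bonds, the method and the questions, but no number. It reasoned that both partners would have to distort. The azide would have to bend away from a straight line, and the alkyne would have to bend at both carbons. The forecaster concluded that this distortion cost would set the barrier. It judged the alkyne to be essentially unactivated. The forecaster thought the amide would pull only weakly on the triple bond from one methylene away. It assumed that the cyclohexyl group on N9 would act as a simple alkyl donor. It judged the large fused ring portion to be a spectator. The barrier should then be close to that of a simple alkyl azide with a terminal alkyne.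

For the transition state, the forecaster expected two forming bonds of unequal length. It reasoned that C7-N9 would be the shorter one, with N9 meeting the unhindered terminal carbon. C4-N3 should be the longer one, because C4 would carry the methylene substituent and N3 would be the less advanced end of the dipole.

Now to the calculation. Both energies and geometries were computed with a neural network potential, OrbMol v2. The potential mimics ωB97M-V with def2-TZVPD. A small network trained on similar steps at the potential's target DFT level corrected geometries and energies alike. Gas-phase electronic energy is meant, measured from the separate molecules. The substrate and the cyclohexyl azide face a barrier of 14.5 kcal/mol. The blind forecast of 19.0 kcal/mol for the barrier came out 4.5 kcal/mol too high. The overall balance of the step is a -78.0 kcal/mol reaction energy between the separated, relaxed molecules of both sides. One initial conformer lies behind the barrier.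

Next comes the structure at the top of that climb. GFN2-xTB yielded both the charges and the Wiberg bond orders. The substrate has given up electron density at the transition state, and the cyclohexyl azide has taken up electron density at the transition state. The alkyne unit of the substrate shows a C7-C4 bond order of 2.57 at the transition state. The azide chain carries an N9-N8 bond order of 1.45 and an N8-N3 bond order of 2.09. The two new links stand at a C7-N9 bond order of 0.28 and a C4-N3 bond order of 0.28.

The finished triazole gives the yardstick for the distances, with C7-N9 measuring 1.35 Å at the path's end and a C4-N3 distance of 1.36 Å at the path's end. Against that yardstick stands the picture of the saddle point, with C7-N9 at 2.12 Å in the transition state. The forecast of 2.07 Å for C7-N9 lay 0.05 Å too short. The other forming bond has C4-N3 at 2.14 Å in the transition state. The guess of 2.24 Å for C4-N3 ended up 0.10 Å too long.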